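`C/[CH:8]=[CH:1]\N.[NH2:6][C:5]#[CH:2]`

Student: How high is the barrier of this step, and how much does the answer depend on the level at which it is evaluated?

Tutor: Begin with the ring of atoms in which the bonds change. At the saddle point the reacting atoms H6, N6, C5, C2, C8 and C1 form a ring of six. The partners are `C/[CH:8]=[CH:1]\N` and `[NH2:6][C:5]#[CH:2]`, and the whole step is `C/[CH:8]=[CH:1]\N.[NH2:6][C:5]#[CH:2]>>C[CH:8]([CH:2]=[C:5]=[NH:6])[CH2:1]N`. Go round the ring bond by bond. C8-C2 forms and joins the two molecules. N6-H6 breaks, and C1-H6 forms, which places the hydrogen on the carbon that carries the amino group. C1-C8 drops to a single bond. In the drawn product `C[CH:8]([CH:2]=[C:5]=[NH:6])[CH2:1]N`, C5 stands between C2 and N6 with a double bond to each side.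

That is all the structures tell. What stays open is the size of the climb to the saddle point. How high is it at the level that found the geometries, and what do single points at the other levels make of it?

A convention comes in here: what follows is electronic energy at B3LYP-D3(BJ)/def2-SVP in the gas phase wherever nothing else is named, with each barrier counted from the separated molecules. For the level of the geometries itself, the calculation finds a barrier in electronic energy above the separated molecules at B3LYP-D3(BJ)/def2-SVP in the gas phase that comes to 23.9 kcal/mol.

Now to the other levels, taken on the same optimised structures. Next is the level of like name and basis set, which yields a barrier in electronic energy above the separated molecules at B3LYP/def2-SVP//B3LYP-D3(BJ)/def2-SVP in the gas phase that comes to 29.6 kcal/mol. Set against the starting value, in electronic energy in the gas phase, the change from B3LYP-D3(BJ)/def2-SVP to B3LYP/def2-SVP//B3LYP-D3(BJ)/def2-SVP raises the barrier, counted from the separated molecules, by 5.8 kcal/mol.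

The remaining level has another name and another basis set, and with it comes a barrier in electronic energy above the separated molecules at ωB97M-V/def2-TZVP//B3LYP-D3(BJ)/def2-SVP in the gas phase that comes to 33.4 kcal/mol. Here, in electronic energy in the gas phase, the change from B3LYP-D3(BJ)/def2-SVP to ωB97M-V/def2-TZVP//B3LYP-D3(BJ)/def2-SVP raises the barrier, counted from the separated molecules, by 9.6 kcal/mol.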